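Let us look at what is drawn on the board. In the nitro member, `C1C[N+:2]([O-:3])=[CH:9]C1.C[C:4](C)=[CH:5][N+](=O)[O-]>>C[C:4]1(C)[C@H:9]2CCC[N:2]2[O:3][C@@H:5]1[N+](=O)[O-]`, the cyclic partner `[O-:3][N+:2]1=[CH:9]CCC1` brings C9, N2 and O3. The alkene `C[C:4](C)=[CH:5][N+](=O)[O-]` brings C4, with its two methyl groups, and C5, with a hydrogen and the nitro group. The trifluoromethyl member, `C1C[N+:2]([O-:3])=[CH:9]C1.C[C:4](C)=[CH:5]C(F)(F)F>>C[C:4]1(C)[C@@H:9]2CCC[N:2]2[O:3][C@H:5]1C(F)(F)F`, differs in one place: C5 carries a trifluoromethyl group. In each drawing C9-C4 and O3-C5 form, while C9-N2 and C4-C5 each drop to a single bond. The change we made stands directly on C5, an atom that gains a bond.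

What can we say from the drawings alone? The forecaster reasoned that the nitro group would sit in direct conjugation with the alkene and would pull its empty orbital down sharply. That orbital should then carry its largest lobe on C4, the partner of C9. The trifluoromethyl group was expected to withdraw through the single bonds alone and to leave the orbital almost unpolarized. The forecaster concluded that the nitro member would have the lower barrier, and it judged how wide the gap would be.

Unless something else is named, an energy here is an electronic energy at ωB97M-V/def2-TZVP on geometries from B3LYP-D3(BJ)/def2-SVP in the gas phase and a barrier is counted from the separated molecules. On the ordering of the two barriers, the blind forecast that the nitro member would have the lower barrier holds: the barrier in electronic energy above the separated molecules at ωB97M-V/def2-TZVP//B3LYP-D3(BJ)/def2-SVP in the gas phase for the nitro member, 13.8 kcal/mol, is lower than that for the trifluoromethyl member, 14.9 kcal/mol. In the calculation, the barrier in electronic energy above the separated molecules at ωB97M-V/def2-TZVP//B3LYP-D3(BJ)/def2-SVP in the gas phase of the nitro member lies 1.1 kcal/mol below that of the trifluoromethyl member. The blind forecast of 5.0 kcal/mol for the gap by which the nitro member would lie below the other, both barriers taken in electronic energy above the separated molecules at ωB97M-V/def2-TZVP//B3LYP-D3(BJ)/def2-SVP in the gas phase, came out 3.9 kcal/mol too large.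

Now we turn to the two transition states. By bond order is meant the Wiberg bond order in the IAO basis, by charge the IAO charge, at B3LYP-D3(BJ)/def2-SVP. The group we changed stands on C5. The bond to ask about next is O3-C5. Here the share of its change in bond order that O3-C5 has made at the transition state of the trifluoromethyl member, 40%, is larger than that at the transition state of the nitro member, 31%. Then we take C9-C4, at the other alkene carbon, where the share of its change in bond order that C9-C4 has made at the transition state of the trifluoromethyl member, 46%, is smaller than that at the transition state of the nitro member, 54%. Looking inside the nitro member, C9-C4 is further along than O3-C5 at the transition state of the nitro member. For the place on the path, the transition state is central in both members.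

What about the atoms themselves? At the atom that bears the group, the charge on C5 at the transition state of the trifluoromethyl member, -0.14 e, is more negative than that at the transition state of the nitro member, -0.08 e. On the cyclic partner, the two members are about the same in the charge on C9 and the charge on O3, all at the transition state.

We follow each path to the drawn products, and there the reaction energy in electronic energy between the separate, relaxed molecules of the two sides at ωB97M-V/def2-TZVP//B3LYP-D3(BJ)/def2-SVP in the gas phase for the trifluoromethyl member, -29.2 kcal/mol, is higher than that for the nitro member, -33.3 kcal/mol. One more pair of barriers belongs on the board: the barrier in electronic energy above the separated molecules at B3LYP-D3(BJ)/def2-SVP in the gas phase for the trifluoromethyl member, 9.1 kcal/mol, is higher than that for the nitro member, 8.0 kcal/mol.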